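Start with what sits on the reacting atoms. In `c1ccc([C:4]#[N+:6][S-:1])cc1` a phenyl ring is attached to C4, C4 is drawn triple-bonded to N6, and N6 carries the terminal sulfur S1. As drawn, N6 bears a formal positive charge and S1 a formal negative one. S1 has no substituent of its own. In `c1csc([CH:5]=[CH2:2])c1` a thienyl ring sits on C5, while C2 is a bare methylene end. One alkene carbon is substituted and the other is not, and each end of the first molecule can meet either of them.

That gives a fork. The substituted carbon at carbon path is drawn as `c1ccc([C:4]#[N+:6][S-:1])cc1.c1csc([CH:5]=[CH2:2])c1>>c1ccc([C:4]2=[N:6][S:1][CH2:2][C@H:5]2c2cccs2)cc1`: C4-C5 forms, S1-C2 forms, and the product is `c1ccc(C2=NSC[C@H]2c2cccs2)cc1`. The substituted carbon at sulfur path is drawn as `c1ccc([C:4]#[N+:6][S-:1])cc1.c1csc([CH:5]=[CH2:2])c1>>c1ccc([C:4]2=[N:6][S:1][C@@H:5](c3cccs3)[CH2:2]2)cc1`: C4-C2 forms, S1-C5 forms, and the product is `c1ccc([C:4]2=[N:6][S:1][C@@H:5](c3cccs3)[CH2:2]2)cc1`. In both, the alkene bond C5-C2 drops to a single bond, and C4 ends up drawn with a double bond to N6. Both products hold a five-membered ring. They differ in where the thienyl ring stands: beside the phenyl-bearing carbon in one, beside sulfur in the other.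

What would one pick from the drawing alone? The forecaster reasoned that bonding C4 to C5 would press the phenyl and thienyl rings against each other. It reasoned that the larger sulfur would tolerate the substituted carbon more readily. It thought that the carbon-carbon bond would develop ahead of the carbon-sulfur bond, and that the thienyl ring on C5 would stabilise the partial positive or radical character left on that carbon if C4 were to bond to C2. The forecaster expected that the substituted carbon at sulfur path would have the lower barrier, and that the gap would be clear and more than marginal.

Energies are given in electronic energy at ωB97M-V/def2-TZVP//B3LYP-D3(BJ)/def2-SVP in the gas phase and a barrier is counted from the separated molecules, unless something else is named. On the order of the two barriers, the blind forecast that the substituted carbon at sulfur path would have the lower barrier does not hold: the barrier in electronic energy above the separated molecules at ωB97M-V/def2-TZVP//B3LYP-D3(BJ)/def2-SVP in the gas phase on the substituted carbon at sulfur path, 8.6 kcal/mol, is higher than that on the substituted carbon at carbon path, 6.8 kcal/mol. The blind forecast of 3.0 kcal/mol for the gap by which the substituted carbon at sulfur path would lie below the other, both barriers taken in electronic energy above the separated molecules at ωB97M-V/def2-TZVP//B3LYP-D3(BJ)/def2-SVP in the gas phase, came out 4.8 kcal/mol too large.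

The substituted carbon at carbon path is favoured over the substituted carbon at sulfur path, of the paths computed, and the barrier in electronic energy above the separated molecules at ωB97M-V/def2-TZVP//B3LYP-D3(BJ)/def2-SVP in the gas phase of the substituted carbon at carbon path lies 1.8 kcal/mol below that of the substituted carbon at sulfur path. Of the levels tried, some name one path and some the other, and the verdict above is that of ωB97M-V/def2-TZVP. The barrier in electronic energy above the separated molecules at B3LYP-D3(BJ)/def2-SVP in the gas phase on the substituted carbon at sulfur path, 3.0 kcal/mol, and that on the substituted carbon at carbon path, 3.6 kcal/mol, are about the same. Turning to the products, the reaction energy in electronic energy between the separate, relaxed molecules of the two sides at ωB97M-V/def2-TZVP//B3LYP-D3(BJ)/def2-SVP in the gas phase on the substituted carbon at sulfur path, -49.4 kcal/mol, and that on the substituted carbon at carbon path, -49.8 kcal/mol, are about the same.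

Now to the transition states themselves. By bond order is meant the Wiberg bond order in the IAO basis, by charge the IAO charge, at B3LYP-D3(BJ)/def2-SVP. The transition state is early in both paths. For the two forming bonds, the mean share of their change in bond order that the two forming bonds have made at the transition state of the substituted carbon at sulfur path, 25%, is smaller than that at the transition state of the substituted carbon at carbon path, 34%. On the balance between them, the synchronicity at the transition state of the substituted carbon at carbon path, 0.86, is larger than that at the transition state of the substituted carbon at sulfur path, 0.79.

Next come the charges, beginning with the carbon that carries the phenyl ring. The charge on C4 at the transition state of the substituted carbon at sulfur path, 0.10 e, and that at the transition state of the substituted carbon at carbon path, 0.12 e, are about the same. On the two alkene carbons, the transition state of the substituted carbon at sulfur path has C2 with a charge of -0.32 e at the transition state of the substituted carbon at sulfur path and C5 with a charge of -0.12 e. That of the substituted carbon at carbon path has C2 with a charge of -0.28 e at the transition state of the substituted carbon at carbon path and C5 with a charge of -0.17 e. Then the sulfur atom: the charge on S1 at the transition state of the substituted carbon at carbon path, 0.07 e, is more positive than that at the transition state of the substituted carbon at sulfur path, 0.01 e.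

Does the charge on S1 go along with the barrier in this pair?

In this pair the lower barrier in electronic energy above the separated molecules at ωB97M-V/def2-TZVP//B3LYP-D3(BJ)/def2-SVP in the gas phase goes with the more positive charge on S1 at the transition state.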